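The forecaster had the drawing and nothing else: it saw the structures and the bonds that change, and it saw no number from the calculation. A chemist at the hood starts from the same drawing, and the step reads `COC(=O)[C@]1(SC)C[C@H:1]2[CH:4]=[N:8][C@@H:5]1[N:9]=[N:3]2>>COC(=O)[C@]1(SC)C[CH:1]=[CH:4][N:8]=[CH:5]1.[N:3]#[N:9]`.

The step drawn here, read from left to right, is a retro-Diels-Alder loss of dinitrogen from the bridged adduct of an azine and an alkene or allene.

Start on the left side. The reactant is a bridged ring system. A six-membered ring runs through C1, C4, N8, C5, N9 and N3. It holds a carbon-nitrogen double bond between C4 and N8 and a nitrogen-nitrogen double bond between N3 and N9. C1 and C5 are also tied together by a two-carbon bridge, with a methylene on C1 and a quaternary carbon on C5. That quaternary carbon bears the methyl ester and the methylthio group. Now the right side. C1-N3 and N9-C5 break. N3 and N9 leave as dinitrogen. C1-C4 rises to a double bond, N8-C4 drops to a single bond, and C5-N8 rises to a double bond. What stays behind is a six-membered ring of C1, C4, N8, C5 and the two bridge carbons, with the ester and the methylthio group still on the quaternary carbon.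

From these structures the forecaster reasoned that the new nitrogen-nitrogen triple bond and the conjugation gained in the ring would push the step strongly downhill. It concluded that the transition state should come early. The forecaster expected both breaking bonds to be stretched only in part at that point. It also judged that the two bonds should differ. The forecaster argued that the lone pair on N8 should help imine character develop at C5, so N9-C5 should stretch further, but the premise is mistaken: that lone pair lies in the plane of the imine, outside the π system that forms the new double bond. On the forecaster's premise, C1 would have no neighbouring heteroatom to help it, so C1-N3 should stay the shorter of the two. The forecaster thought that the bridge would already be partly prepared to leave as a very stable small molecule. It reasoned that the ester should help to polarize the ring, and it inferred a figure for the barrier from these arguments.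

Now to the calculation. Unless the sentence names something else, read every energy as electronic energy at B3LYP-D3(BJ)/def2-TZVP on geometries from B3LYP-D3(BJ)/def2-SVP in the gas phase and every barrier as measured from the minimum at the reactant end of the path. The climb to the transition state comes out as a barrier of 4.8 kcal/mol at B3LYP-D3(BJ)/def2-TZVP//B3LYP-D3(BJ)/def2-SVP in the gas phase, in electronic energy, above the minimum at the reactant end of the path. The blind forecast of 19.0 kcal/mol for the barrier in electronic energy above the minimum at the reactant end of the path at B3LYP-D3(BJ)/def2-TZVP//B3LYP-D3(BJ)/def2-SVP in the gas phase lies 14.2 kcal/mol over the calculated value. The step as a whole carries a -41.9 kcal/mol reaction energy at B3LYP-D3(BJ)/def2-TZVP//B3LYP-D3(BJ)/def2-SVP in the gas phase, in electronic energy, between the minima at the two ends of the path. The path has a single stage.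

Next come the two bonds that break. The reactant holds C1-N3 at 1.51 Å at the reactant end of the path and N9-C5 at 1.52 Å. The saddle point has C1-N3 at 1.82 Å at the transition state. The forecast of 2.10 Å for C1-N3 is 0.28 Å longer than the calculated value. On the C5 side there is N9-C5 at 1.79 Å. The forecast of 2.20 Å for N9-C5 is 0.41 Å longer than the calculated value.

Lengths are one measure, and bond orders are another. By bond order is meant the Wiberg bond order in the IAO basis, by charge the IAO charge, at B3LYP-D3(BJ)/def2-SVP. At the saddle point the two bonds that break stand at a bond order of 0.59 for C1-N3 at the transition state and a bond order of 0.60 for N9-C5. Inside the ring that stays behind, the same structure has a bond order of 1.23 for C1-C4, a bond order of 1.26 for C5-N8 and a bond order of 1.58 for N8-C4. The pair of nitrogens carries a bond order of 2.31 for N3-N9. C1-N3 has made 37% of its change in bond order, and N9-C5 has made 36% of its change in bond order. The blind forecast that the transition state would be early holds: this is an early transition state.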